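Where on its path does the saddle point of this step lie, and where does that place the step among others of its class? At the reactant end of the path the two molecules are still as drawn on the left, and the reaction reads `C=CC[N+:4](=[CH2:5])[O-:7].CC(=O)[C:8]#[CH:1]>>C=CC[N:4]1[CH2:5][CH:1]=[C:8](C(C)=O)[O:7]1`. As drawn, from left to right, this step is a 1,3-dipolar cycloaddition of a nitrone to an alkyne.

Take the nitrone, `C=CC[N+:4](=[CH2:5])[O-:7]`, atom by atom. N4 carries a formal positive charge and has three substituents: the methylene carbon C5, joined by a double bond; the oxygen O7, joined by a single bond and carrying a formal negative charge; and an allyl group, joined through its methylene carbon. C5 bears two hydrogens and nothing else. O7 bears nothing beyond N4.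

The alkyne, `CC(=O)[C:8]#[CH:1]`, has its triple bond between C1 and C8. C1 is the terminal carbon and bears one hydrogen. C8 bears an acetyl group, whose carbonyl carbon is bonded directly to it. The reacting atoms thus have two substituents of note: the allyl group on N4 and the acetyl group on C8.

Now the bonds. Two bonds form, and each joins one molecule to the other. The new bond C5-C1 forms between the methylene carbon of the nitrone and the terminal carbon of the alkyne. The new bond O7-C8 forms between the nitrone oxygen and the carbon that bears the acetyl group. Within the nitrone, C5-N4 drops to a single bond. Within the alkyne, C1-C8 drops to a double bond. N4-O7 is drawn as a single bond on both sides. Every atom pair that is bonded in the reactants stays bonded in the product, and the formal charges on N4 and O7 are gone.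

The product is `C=CC[N:4]1[CH2:5][CH:1]=[C:8](C(C)=O)[O:7]1`. It holds a five-membered ring, running N4, C5, C1, C8, O7 and back to N4, with the double bond between C1 and C8. In that ring N4 keeps its allyl group, C5 its two hydrogens, C1 its one hydrogen and C8 its acetyl group. The double bond of the allyl group appears unchanged on both sides. At the saddle point, the reacting atoms form a ring of five atoms.

At B3LYP-D3(BJ)/def2-SVP in the gas phase: electronic energies, counted from the complex of the two partners; a bond's progress is the share made of its change in Wiberg bond order between the path's two ends. This step's barrier is 9.9 kcal/mol and its reaction energy -45.0 kcal/mol. The saddle point has C5-C1 at 2.05 Å (bond order 0.42) and O7-C8 at 2.36 Å (bond order 0.20). 29%: so far, on the mean, the two forming bonds have come at the saddle point; over 223 steps of the class, computed alike, the median is 31%, and the middle eight tenths run from 28% to 33%: this step lies at the lower edge of that span, within a point of its end. Cut in two at their median reaction energy, -43.3 kcal/mol, these steps part so: the more downhill half has its saddle points at a median of 29%, the other half at 32%: in this class the bonds have come less far at the saddle points of the more downhill steps; this step is of the more downhill half. Its class beside two others computed alike, in the order of their median reaction energies; each gives that median and the median of how far the bonds have come at the saddle points: this step's class, 223 steps: -43.3 kcal/mol, 31%; a [2+2] cycloaddition of a ketene with a carbonyl compound to a beta-lactone, 342 steps: -30.7 kcal/mol, 34%; a [2+2] cycloreversion of a beta-lactam to an alkene and an isocyanate, 34 steps: +13.8 kcal/mol, 66%. Eight of ten or more of the steps of this step's class keep within 3 points of its median; allow for as much on a next step of the class; less far the more downhill that next step is.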